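How high is the barrier of this step, when one saddle point can be quoted as several different numbers?

Begin with the drawing, `C/[N+:3]([O-:5])=[CH:2]/C1CC1.C/[CH:9]=[CH:4]\C=O>>C[N:3]1[O:5][C@H:4](C=O)[C@H:9](C)[C@@H:2]1C1CC1`. On the left, N3 carries a methyl group and O5, and C2 carries a cyclopropyl group. In the other molecule, C9 carries a methyl group and its neighbour C4 carries a formyl group, and these two groups stand on the same side of the double bond. C2-C9 and O5-C4 are the new bonds, and the ring they close holds five atoms: C2, N3, O5, C4 and C9. C2-N3 and C9-C4 each drop to a single bond.

The step drawn here, read from left to right, is a 1,3-dipolar cycloaddition of a nitrone to an alkene.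

The forecaster reasoned that the cyclopropyl group would donate into the nitrone and favour the electronic match with the alkene. It reasoned that the methyl and formyl groups on the same side of the alkene would raise the barrier somewhat. The forecaster thought that conjugation of the formyl group would lower the empty orbital of the alkene. For the whole step, the forecaster reasoned that two new sigma bonds in place of two pi bonds should release much energy. The forecaster thought that the new ring and the neighbouring methyl and formyl groups would cost some of that. It expected the loss of the cis alkene to give part of it back.

Now for the height of the climb. What follows is electronic energy at ωB97M-V/def2-TZVP on geometries from B3LYP-D3(BJ)/def2-SVP in the gas phase, with each barrier counted from the separated molecules, wherever nothing else is named. This step's numbers are for its exo transition state. The calculation finds a 12.9 kcal/mol barrier above the separated molecules, in electronic energy at ωB97M-V/def2-TZVP//B3LYP-D3(BJ)/def2-SVP in the gas phase. The blind forecast of 15.0 kcal/mol for the barrier in electronic energy above the separated molecules at ωB97M-V/def2-TZVP//B3LYP-D3(BJ)/def2-SVP in the gas phase proved 2.1 kcal/mol too high.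

Next come the other kinds of energy. With the zero-point term, the same saddle point shows a 14.7 kcal/mol barrier above the separated molecules, in electronic energy with zero-point energy at ωB97M-V/def2-TZVP//B3LYP-D3(BJ)/def2-SVP in the gas phase. Enthalpy brings a 13.9 kcal/mol barrier above the separated molecules, in enthalpy at ωB97M-V/def2-TZVP//B3LYP-D3(BJ)/def2-SVP in the gas phase. Free energy is the next kind, and there the saddle point shows a 29.0 kcal/mol barrier above the separated molecules, in free energy (harmonic, 1 atm) at ωB97M-V/def2-TZVP//B3LYP-D3(BJ)/def2-SVP in the gas phase. Treating the low modes separately gives a 28.9 kcal/mol barrier above the separated molecules, in free energy (low modes after Grimme, 1 atm) at ωB97M-V/def2-TZVP//B3LYP-D3(BJ)/def2-SVP in the gas phase.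

The standard state of a free energy is the reference at which each species is taken to be present, and for dissolved molecules that reference is a fixed molar concentration. On that footing, harmonic modes give a 27.1 kcal/mol barrier above the separated molecules, in free energy (harmonic, 1 M) at ωB97M-V/def2-TZVP//B3LYP-D3(BJ)/def2-SVP in the gas phase. The low-mode treatment on the same footing gives a 27.0 kcal/mol barrier above the separated molecules, in free energy (low modes after Grimme, 1 M) at ωB97M-V/def2-TZVP//B3LYP-D3(BJ)/def2-SVP in the gas phase.

Now keep the geometries and change the level. The barrier in electronic energy above the separated molecules in the gas phase, always with the saddle point and the minima on both sides as optimised at B3LYP-D3(BJ)/def2-SVP, comes to 6.8 kcal/mol at B3LYP-D3(BJ)/def2-SVP, 16.9 kcal/mol at B3LYP/6-31G(d), 11.5 kcal/mol at M06-2X/6-311+G(d,p), 10.7 kcal/mol at PBE0-D3(BJ)/def2-TZVP and 12.9 kcal/mol at ωB97M-V/def2-TZVP. Set against the level that made the geometries, going from B3LYP-D3(BJ)/def2-SVP to PBE0-D3(BJ)/def2-TZVP//B3LYP-D3(BJ)/def2-SVP, in electronic energy in the gas phase, raises the barrier, counted from the separated molecules, by 3.9 kcal/mol. Likewise, going from B3LYP-D3(BJ)/def2-SVP to M06-2X/6-311+G(d,p)//B3LYP-D3(BJ)/def2-SVP, in electronic energy in the gas phase, raises the barrier, counted from the separated molecules, by 4.7 kcal/mol. In the same comparison, going from B3LYP-D3(BJ)/def2-SVP to B3LYP/6-31G(d)//B3LYP-D3(BJ)/def2-SVP, in electronic energy in the gas phase, raises the barrier, counted from the separated molecules, by 10.1 kcal/mol.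

The continuum media come last. Of the four cases, one is this: at B3LYP-D3(BJ)/def2-SVP, in electronic energy, a conductor-like polarizable continuum model of toluene in place of the gas phase raises the barrier, counted from the separated molecules, by 1.6 kcal/mol. Next, at B3LYP-D3(BJ)/def2-SVP, in electronic energy, the SMD (solvation model based on density) continuum model of toluene in place of the gas phase raises the barrier, counted from the separated molecules, by 2.5 kcal/mol. Then, at B3LYP-D3(BJ)/def2-SVP, in electronic energy, a conductor-like polarizable continuum model of acetonitrile in place of the gas phase raises the barrier, counted from the separated molecules, by 2.8 kcal/mol. Finally, at B3LYP-D3(BJ)/def2-SVP, in electronic energy, the SMD (solvation model based on density) continuum model of acetonitrile in place of the gas phase raises the barrier, counted from the separated molecules, by 2.6 kcal/mol.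

Where does the step lead? The path ends with a reaction energy of -13.1 kcal/mol between the minima at the two ends of the path, in electronic energy at B3LYP-D3(BJ)/def2-SVP in the gas phase. The better basis brings a reaction energy of -21.5 kcal/mol between the minima at the two ends of the path, in electronic energy at ωB97M-V/def2-TZVP//B3LYP-D3(BJ)/def2-SVP in the gas phase. The two sides show a reaction energy of -31.9 kcal/mol between the separate, relaxed molecules of the two sides, in electronic energy at ωB97M-V/def2-TZVP//B3LYP-D3(BJ)/def2-SVP in the gas phase. The blind forecast of -30.0 kcal/mol for the reaction energy in electronic energy between the separate, relaxed molecules of the two sides at ωB97M-V/def2-TZVP//B3LYP-D3(BJ)/def2-SVP in the gas phase proved 1.9 kcal/mol too high, which counts as a hit.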